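In `[CH3:9][OH:3].CC(C)(Br)[CH:5]=[O:1]>>[CH2:9]=[O:3].CC(C)(Br)[CH2:5][OH:1]`, the carbonyl carbon C5 carries one hydrogen and stands next to a carbon bearing a bromine and two methyl groups. On the other side, C9 is the methyl carbon of the alcohol and O3 is its hydroxyl oxygen. As drawn, H9-C5 forms and H3-O1 forms, while H9-C9 breaks and O3-H3 breaks. C9-O3 rises to a double bond and C5-O1 drops to a single bond.

As drawn, from left to right, this step is an uncatalysed transfer of two hydrogens from an alcohol to a carbonyl group.

From the structures one would expect nothing beyond the carbonyl group itself to activate the pair. The transition state would then have to pay for stretching a carbon-hydrogen and an oxygen-hydrogen bond at once, with the forming bonds repaying only part of that cost. The forecaster reasoned that such a double shift between neutral molecules should be very slow. The forecaster thought that the bromine should make C5 a somewhat better hydride acceptor. For the overall energy, the forecaster reasoned that formaldehyde had no alkyl substituent to donate into its carbonyl, so that its reduction should release more energy than that of a substituted aldehyde. The transfer onto the substituted aldehyde should therefore run uphill by roughly that difference, and the bromine should shrink the gap.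

Barriers are counted from the separated molecules; unless something else is named they are given in electronic energy, in the gas phase, at ωB97M-V/def2-TZVP//B3LYP-D3(BJ)/def2-SVP. The saddle point lies at a 28.7 kcal/mol barrier in electronic energy above the separated molecules at ωB97M-V/def2-TZVP//B3LYP-D3(BJ)/def2-SVP in the gas phase. The blind forecast of 38.0 kcal/mol for the barrier in electronic energy above the separated molecules at ωB97M-V/def2-TZVP//B3LYP-D3(BJ)/def2-SVP in the gas phase came out 9.3 kcal/mol too high.

Zero-point energy is the first correction, and with it the calculation reaches a 26.5 kcal/mol barrier in electronic energy with zero-point energy above the separated molecules at ωB97M-V/def2-TZVP//B3LYP-D3(BJ)/def2-SVP in the gas phase. The enthalpy scale gives a 25.4 kcal/mol barrier in enthalpy above the separated molecules at ωB97M-V/def2-TZVP//B3LYP-D3(BJ)/def2-SVP in the gas phase. In free energy the same saddle point stands at a 38.5 kcal/mol barrier in free energy (harmonic, 1 atm) above the separated molecules at ωB97M-V/def2-TZVP//B3LYP-D3(BJ)/def2-SVP in the gas phase. The treatment of low modes after Grimme gives each vibration an entropy between that of a harmonic oscillator and that of a free rotor, closer to the rotor the softer the vibration, while zero-point energy and enthalpy stay harmonic. That treatment yields a 38.9 kcal/mol barrier in free energy (low modes after Grimme, 1 atm) above the separated molecules at ωB97M-V/def2-TZVP//B3LYP-D3(BJ)/def2-SVP in the gas phase. Under the other standard state, the harmonic treatment gives a 36.6 kcal/mol barrier in free energy (harmonic, 1 M) above the separated molecules at ωB97M-V/def2-TZVP//B3LYP-D3(BJ)/def2-SVP in the gas phase. The low-mode treatment, on that same standard state, comes to a 37.0 kcal/mol barrier in free energy (low modes after Grimme, 1 M) above the separated molecules at ωB97M-V/def2-TZVP//B3LYP-D3(BJ)/def2-SVP in the gas phase.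

The functional can be exchanged on fixed geometries: with the saddle point and the minima on both sides kept as optimised at B3LYP-D3(BJ)/def2-SVP, the barrier in electronic energy above the separated molecules in the gas phase comes to 20.3 kcal/mol at B3LYP-D3(BJ)/def2-SVP, 27.3 kcal/mol at M06-2X/def2-TZVP, 22.0 kcal/mol at PBE0-D3(BJ)/def2-TZVP, 28.0 kcal/mol at ωB97X-D/def2-TZVP and 28.7 kcal/mol at ωB97M-V/def2-TZVP. Against the geometry's own level, in electronic energy in the gas phase, the change from B3LYP-D3(BJ)/def2-SVP to PBE0-D3(BJ)/def2-TZVP//B3LYP-D3(BJ)/def2-SVP raises the barrier, counted from the separated molecules, by 1.7 kcal/mol. Likewise, in electronic energy in the gas phase, the change from B3LYP-D3(BJ)/def2-SVP to M06-2X/def2-TZVP//B3LYP-D3(BJ)/def2-SVP raises the barrier, counted from the separated molecules, by 7.0 kcal/mol. In the same comparison, in electronic energy in the gas phase, the change from B3LYP-D3(BJ)/def2-SVP to ωB97X-D/def2-TZVP//B3LYP-D3(BJ)/def2-SVP raises the barrier, counted from the separated molecules, by 7.7 kcal/mol.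

Solvent models come last, and with them going from the gas phase to a conductor-like polarizable continuum model of acetonitrile at B3LYP-D3(BJ)/def2-SVP, in electronic energy, raises the barrier, counted from the separated molecules, by 2.7 kcal/mol. In the parallel treatment, going from the gas phase to the SMD (solvation model based on density) continuum model of acetonitrile at B3LYP-D3(BJ)/def2-SVP, in electronic energy, raises the barrier, counted from the separated molecules, by 1.8 kcal/mol. Toluene comes next, where going from the gas phase to a conductor-like polarizable continuum model of toluene at B3LYP-D3(BJ)/def2-SVP, in electronic energy, raises the barrier, counted from the separated molecules, by 1.5 kcal/mol. Finally, going from the gas phase to the SMD (solvation model based on density) continuum model of toluene at B3LYP-D3(BJ)/def2-SVP, in electronic energy, moves the barrier, counted from the separated molecules, by 1.0 kcal/mol, which counts as about the same.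

The path closes with a 3.5 kcal/mol reaction energy in electronic energy between the minima at the two ends of the path at ωB97M-V/def2-TZVP//B3LYP-D3(BJ)/def2-SVP in the gas phase. The same minima show a 5.5 kcal/mol reaction energy in electronic energy between the minima at the two ends of the path at B3LYP-D3(BJ)/def2-SVP in the gas phase. The separated sides have a 1.7 kcal/mol reaction energy in electronic energy between the separate, relaxed molecules of the two sides at ωB97M-V/def2-TZVP//B3LYP-D3(BJ)/def2-SVP in the gas phase. The blind forecast of 5.0 kcal/mol for the reaction energy in electronic energy between the separate, relaxed molecules of the two sides at ωB97M-V/def2-TZVP//B3LYP-D3(BJ)/def2-SVP in the gas phase came out 3.3 kcal/mol too high.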